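`[CH3:6][OH:8].COC[C:9](c1ccc(C(F)(F)F)cc1)=[O:5]`

Notes to self on this step. C9 is a carbonyl carbon, double-bonded to O5, with a benzene ring carrying a trifluoromethyl group on one side and a methoxymethyl arm on the other. C6 is the carbon of methanol: it bears H6 and is joined to O8, and O8 bears H8. The step as drawn: `[CH3:6][OH:8].COC[C:9](c1ccc(C(F)(F)F)cc1)=[O:5]>>[CH2:6]=[O:8].COC[C@@H:9](c1ccc(C(F)(F)F)cc1)[OH:5]`. The step drawn here, read from left to right, is an uncatalysed transfer of two hydrogens from an alcohol to a carbonyl group. H6-C9 forms and H8-O5 forms; H6-C6 breaks and O8-H8 breaks. C6-O8 rises to a double bond, and C9-O5 drops to a single bond.

The forecaster reasoned that the ring and the ether arm would make C9 a better hydride acceptor. It also reasoned that methanol would be a poor hydride donor, with only O8 to support the positive character at C6. The forecaster expected the step to run uphill toward a less stable carbonyl, and it concluded that the transition state would be late. The forecaster expected the missing help of a metal or base to keep the barrier up, with the ring and arm trimming it slightly. H8 should slide across to O5 as that oxygen took on negative charge, since the forecaster thought it light and loosely held. The heavier rupture of H6-C6 should then come as the bottleneck. The forecaster concluded that O8-H8 would change before H6-C6, and it pictured the path as running in two stages, proton then hydride.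

Now along the path. Barriers are counted from the complex of the two partners; unless something else is named they are given in electronic energy, in the gas phase, at B3LYP-D3(BJ)/def2-SVP. By bond order is meant the Wiberg bond order in the IAO basis, by charge the IAO charge. Watch H6 and H8 in the calculation: at 6% of the stretch of the path in which the bonds change the electronic energy at B3LYP-D3(BJ)/def2-SVP in the gas phase is 14.6 kcal/mol above the complex of the two partners, with H6-C9 at 1.90 Å (bond order 0.05), H8-O5 at 1.58 Å (0.12), H6-C6 at 1.11 Å (0.90), O8-H8 at 0.98 Å (0.75).

Where does the transition state lie? The transition state lies at 45% of the stretch of the path in which the bonds change. The blind forecast that the transition state would be late does not hold: judged by how far the bond changes have come, the transition state is central. For the climb to this saddle point, the calculation gives a barrier of 35.1 kcal/mol in electronic energy above the complex of the two partners at B3LYP-D3(BJ)/def2-SVP in the gas phase. Beside it stands a barrier of 39.0 kcal/mol in electronic energy above the complex of the two partners at ωB97M-V/def2-TZVP//B3LYP-D3(BJ)/def2-SVP in the gas phase. On the height of the climb, the blind forecast of 37.0 kcal/mol for the barrier in electronic energy above the complex of the two partners at B3LYP-D3(BJ)/def2-SVP in the gas phase lies 1.9 kcal/mol over the calculated value and counts as a hit.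

Do H8-O5 and H6-C9 change together? Along the path H8-O5 and H6-C9 change together. The blind forecast that the path would run in two stages does not hold: along the path the bonds change in one stage. For the sequence of bond changes, the forecast that O8-H8 would change before H6-C6 along the path stays open: the calculation does not settle it.

Turn then to H6-C6 and O8-H8: at 96% of the stretch of the path in which the bonds change the electronic energy at B3LYP-D3(BJ)/def2-SVP in the gas phase is 22.0 kcal/mol above the complex of the two partners, with H6-C9 at 1.12 Å (bond order 0.84), H8-O5 at 0.98 Å (0.78), H6-C6 at 1.82 Å (0.08), O8-H8 at 1.71 Å (0.09). At 96% of that stretch the path is not yet at its end: the energy there lies 13.1 kcal/mol above the minimum at the product end of the path. For the whole step, the calculation has a reaction energy in electronic energy between the minima at the two ends of the path at B3LYP-D3(BJ)/def2-SVP in the gas phase that comes to 8.9 kcal/mol.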